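`C[C:4](C)=[S+:1][O-:8].CC(C)C[C:6]#[CH:3]`

The bonds that have to be made are C4-C3 and O8-C6, in the reaction drawn as `C[C:4](C)=[S+:1][O-:8].CC(C)C[C:6]#[CH:3]>>CC(C)C[C:6]1=[CH:3][C:4](C)(C)[S:1][O:8]1`. The step drawn here, read from left to right, is a 1,3-dipolar cycloaddition of a sulfine (a thiocarbonyl oxide) to an alkyne. On the left stands the sulfine, in which C4 carries two methyl groups and is double-bonded to S1, and S1 in turn bears O8; the formal charges are plus on S1 and minus on O8. Its partner is a terminal alkyne: C3 bears a hydrogen atom, and C6 bears an isobutyl group. No pair of atoms comes apart in this drawing. What is gone on the product side is multiple bonding: C4-S1 drops to a single bond, and C3-C6, triple in the alkyne, is a double bond in the product. The new bond C4-C3 joins the sulfine carbon to the hydrogen-bearing end of the alkyne, and the new bond O8-C6 joins the oxygen to the end with the isobutyl group. On the right stands one neutral molecule with a five-membered ring of C6, C3, C4, S1 and O8. C4 there has four single bonds, two of them to its methyl groups, and the formal charges are gone. Electronic energies in the gas phase are used throughout; each reaction energy is taken between the separate, relaxed molecules of the two sides; both levels are run on one set of geometries, from B3LYP-D3(BJ)/def2-SVP. This step's reaction energy is -60.7 kcal/mol at B3LYP-D3(BJ)/def2-SVP and -42.4 kcal/mol at B3LYP-D3(BJ)/def2-TZVP, a shift of +18.3 kcal/mol. For this class (679 counted steps), shifts run from +17.7 kcal/mol to +20.7 kcal/mol in eight cases of ten, with a median of +19.0 kcal/mol; among those counted, this step lies inside that span. For a further step in this class, the class's rule gives its reaction energy at B3LYP-D3(BJ)/def2-TZVP as the one at B3LYP-D3(BJ)/def2-SVP plus 19.0 kcal/mol, allowing 1.7 kcal/mol, that span's farthest reach from its median; the margin is on the shift between the two levels alone, not on how accurate either level is. Applied to this step, the rule turns -60.7 kcal/mol into -41.7 kcal/mol (plus 19.0 kcal/mol), against -42.4 kcal/mol at B3LYP-D3(BJ)/def2-TZVP; 0.7 kcal/mol apart, inside the margin.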